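Problem. Take the reaction `[H]/[N:9]=[CH:8]\O.C=C(C)[CH2:1][OH:4]>>O[CH2:8][NH2:9].C=C(C)[CH:1]=[O:4]`, in which two hydrogens go from the alcohol to the imine partner. How high is the barrier, and what are the four distances C8-H1, N9-H4, C1-H1 and H4-O4 at the transition state? The answer is wanted in the following convention. The RGD1 data set reports no path followed from this saddle point at a DFT level; it assigned the saddle point to this reaction with a trained classifier. The saddle point and the energies are the set's: electronic energies at B3LYP-D3/TZVP in the gas phase, each side as the set optimised it, each molecule on its own. Ours, at B3LYP-D3(BJ)/def2-SVP on the set's geometries, are the bond orders (Wiberg, IAO basis) and the IAO charges.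

I read the structures. The alcohol `C=C(C)[CH2:1][OH:4]` has H1 on C1 and H4 on O4. The partner `[H]/[N:9]=[CH:8]\O` has a double bond between C8 and N9. In the products, `[NH2:9][CH2:8]O` holds the former H1 on C8 and the former H4 on N9, and `C=C(C)C=O` is an aldehyde.

I list the bonds. C8-H1 forms. N9-H4 forms. C1-H1 breaks. H4-O4 breaks. C1-O4 rises to a double bond. C8-N9 drops to a single bond. I commit to that list.

What shape does the saddle point have? I count the reacting atoms: C1, H1, C8, N9, H4, O4. They close a ring of six atoms.

Where do the two hydrogens sit in that ring? The optimised saddle point has 1.50 Å for C8-H1 and 1.14 Å for N9-H4 and 1.27 Å for C1-H1 and 1.40 Å for H4-O4 at the transition state.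

How far has each transfer come? On the carbon side, C8-H1 stands at 36% of its change in bond order, and C1-H1 stands at 39% of its change in bond order. On the side of nitrogen and oxygen, N9-H4 stands at 67% of its change in bond order, and H4-O4 stands at 68% of its change in bond order. Which side has changed further? N9-H4 is further along than C8-H1 at the transition state, and H4-O4 is further along than C1-H1 at the transition state.

What of the two skeleton bonds? The calculation finds a bond order of 1.30 for C1-O4 at the transition state and a bond order of 1.34 for C8-N9.

Where does the saddle point stand overall? The four forming and breaking bonds have made 52% of their change in bond order on average, and this is a central transition state.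

Now the height. The computed energies give a barrier above the separate reactants that comes to 26.2 kcal/mol. What does the product side look like? I note a reaction energy that comes to -6.6 kcal/mol. For the way back there is a 32.8 kcal/mol reverse barrier above the separate products.

Answer: a barrier of 26.2 kcal/mol above the separate reactants at B3LYP-D3/TZVP; C8-H1 at 1.50 Å and N9-H4 at 1.14 Å and C1-H1 at 1.27 Å and H4-O4 at 1.40 Å at the transition state.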